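Which bonds form and which break? I begin with the first reaction, `[O-]/C=[CH:3]/[O+:4]=[CH2:12].C[CH3:2]>>C[CH2:2][CH2:12][O:4][CH2:3]C=O`. Two bonds form here: C3-H2 and C12-C2. One bond breaks: C2-H2. C12-O4 also drops to a single bond. That is my tally, and I commit to it.

Now I check it atom by atom. H2 starts on C2 and ends on C3. C2 is a carbon of ethane, an unbranched pair of carbons with single bonds throughout. In the product C2 carries C12 where H2 stood. C12 starts as a methylene end, doubly bonded to O4. O4 carries the positive formal charge, and it stays joined to C3. C3 bears one hydrogen at the start and gains H2 beside it. Past C3 the chain runs to an unlabelled carbon, with a carbon-carbon double bond between the two. That unlabelled carbon holds an oxygen with the negative formal charge.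

What is there at the end that was not there at the start? The unlabelled carbon and its oxygen now make up an aldehyde group, and the link from that carbon to C3 is drawn single. O4 has become an ether oxygen. On one side of it stands a propyl group, built from ethane's two carbons and C12. On the other side stands C3, then the aldehyde group. Both formal charges are gone. The product is an open chain, and I count seven heavy atoms on each side of the arrow.

Next comes the second reaction, `[NH:8]=[CH2:13].O[N:14]=[N+:7]=[N-:5]>>O[N:14]1[NH:8][CH2:13][N:5]=[N:7]1`. Two bonds form here: C13-N5 and N14-N8. I find no bond that breaks. C13-N8 drops to a single bond, and N14-N7 drops to a single bond. N5 and N7 are drawn with a double bond on both sides of the arrow, and I leave them there.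

Again I go atom by atom. The left-hand structure is methanimine: C13 is a methylene end, doubly bonded to N8, and N8 bears one hydrogen. The other structure is an azide chain with a hydroxy group on N14. The chain runs N14, N7, N5, with the positive formal charge on N7 and the negative one on N5. The two ends of that chain each meet one end of the imine: N5 meets C13, and N14 meets N8. The product is a ring of five atoms, in the order N14, N8, C13, N5, N7. The hydroxy group stays on N14 as a substituent of the ring. The hydrogen on N8 stays on N8, and the hydrogens on C13 stay on C13. Both formal charges are gone here too. I count six heavy atoms on each side of the arrow.

Now I set the two drawings next to each other. Each reaction starts from a structure with a plus and a minus on it, beside a neutral structure. Each ends in a neutral product that keeps every heavy atom. Each forms two new bonds. There the likeness stops. The first reaction ends in an open chain, the second reaction in a ring. In the first reaction one hydrogen changes its atom, and in the second reaction each hydrogen stays where it is drawn. The new bonds are carbon-hydrogen and carbon-carbon in the first reaction, carbon-nitrogen and nitrogen-nitrogen in the second.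

For the pair as a whole, one or more of the bonds that form or break in the first reaction end at a hydrogen atom, in the second reaction none does; both start from two molecules and end as one; the two are paired because their electronic barriers lie within 5.0 kcal/mol, their heavy atoms within three, they share no molecule and are not of one class.

The level is ωB97M-V/def2-TZVP on geometries from B3LYP-D3(BJ)/def2-SVP in the gas phase throughout; each barrier is counted from the separated molecules. A frequency calculation at B3LYP-D3(BJ)/def2-SVP gives the zero-point and thermal terms; the temperature is 298.15 K.

The first reaction's barrier in kcal/mol: electronic energy 23.1; with zero-point energy 22.5; enthalpy 21.7; free energy (harmonic, 1 atm) 32.8; free energy (low modes after Grimme, 1 M) 31.3. For the second reaction, in kcal/mol: 20.6 in electronic energy, 23.1 with zero-point energy, 21.6 as an enthalpy, 35.0 as a free energy (harmonic, 1 atm), 33.1 as a free energy (low modes after Grimme, 1 M).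

At 298.15 K a move of the standard state from 1 atm to 1 M takes 1.9 kcal/mol (RT ln 24.46) off both free-energy barriers: two molecules become one saddle point in each reaction. What is left of the last step once the standard state is set aside, +0.4 in the first reaction and 0.0 kcal/mol in the second, is the low modes' treatment after Grimme.

The first reaction's barrier is the higher by 2.5 kcal/mol in electronic energy and the lower by 1.8 kcal/mol in free energy (low modes after Grimme, 1 M): the two have changed places. Step by step, the first reaction's barrier less the second's changes by -3.1 with zero-point energy, by +0.7 on the way to enthalpy, by -2.3 on the way to free energy and by +0.4 kcal/mol in the last step; a plus raises the first reaction's barrier against the second's. Of the four steps zero-point energy moves the gap most; among pairs of this kind (a hydrogen at the changing bonds in one reaction alone; both from two molecules to one) chosen as this one is, computed alike, in which one step leads at all, it is that step in 57 of every 100; what zero-point energy gives, the step to enthalpy takes back in part. With zero-point energy the first reaction's barrier changes by -0.6 and the second reaction's by +2.5 kcal/mol: the lower step is the first reaction's.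

C2-H2 sits in the ethane of the drawing, at the carbon that goes on to bond to C12. As drawn, the first reaction starts with ten bonds to hydrogen, the second with four. Above 2,500 cm-1 the first reaction has ten modes in the two separate molecules and nine at the saddle point, the second four and four; in both the first count equals the number of bonds to hydrogen atoms; C2-H2, the one bond to hydrogen that breaks in the first reaction, stands beside one such mode that is missing at its saddle point; the second reaction has no bond to hydrogen that breaks and keeps every such mode. The modes above 2,500 cm-1 move the first reaction's barrier by -4.9 and the second's by +0.2 kcal/mol: the first reaction's part is the lower; all other modes together move the first's by +4.3 and the second's by +2.3 kcal/mol. As in 67 of 100 pairs of this kind, the reaction with a hydrogen among the atoms whose bonds form or break has the lower zero-point step; this share is counted over all pairs of the kind, and asks only which zero-point step is the lower. The modes above 2,500 cm-1 are the stretches of the bonds to hydrogen; in the first reaction the hydrogen whose bond breaks has no such stretch at the saddle point, and that stretch's zero-point energy comes off the barrier; of the gap of 5.1 kcal/mol that the modes above 2,500 cm-1 put between the two zero-point steps, all other modes together close 2.0 kcal/mol again.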